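How high is the barrier for splitting this amidine into a nitrile and an enamine, and what can I carry from it to a further step of the same sort?

Let us begin with the drawing, `C=C(C)/[C:1](=[N:5]/[CH:3]=C)[NH:6]C>>C=C(C)[C:1]#[N:5].C=[CH:3][NH:6]C`, and with what sits on its reacting atoms. In this step, as in every member of its class, a carbon-nitrogen bond forms, two carbon-nitrogen bonds break and a carbon-nitrogen double bond becomes a triple bond; the members are steps that start from one molecule, all from a public data set and recomputed here. Of a structure only the changing bonds, and which of them have an atom in common, decide on membership; 9 non-hydrogen atoms is the largest member's size.

The reactant is an amidine. C1 carries an isopropenyl group, a single bond to N6 and a double bond to N5. N6 bears a methyl group and one hydrogen. N5 bears C3, a vinyl carbon with one hydrogen and a double bond to a terminal methylene. C3, N5, C1 and N6 make up an open chain in the reactant, with N6 and C3 at its two ends.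

In the step, N6-C3 forms between those two ends. C3-N5 breaks, and N6-C1 breaks. C1-N5 rises to a triple bond. At the saddle point the four reacting atoms form a ring of four.

One molecule gives two. In methacrylonitrile, C1 now bears the isopropenyl group and the triple bond to N5, and N5 is the terminal atom. In the enamine, N6 now bears C3 in place of C1, and C3 bears N6 in place of N5.

The two barriers are taken from the minimum at the reactant end of the path; one level serves throughout, B3LYP-D3(BJ)/def2-SVP, for geometries and harmonic frequencies too; free energies are for an ideal gas at 1 atm, 298.15 K; in this class one molecule passes through the saddle point. To the electronic barrier are added the changes in zero-point energy and thermal enthalpy and the entropy term, which is minus the temperature times the change in entropy. In electronic energy the barrier is 77.1 kcal/mol, in free energy 76.6 kcal/mol: this step's correction comes to -0.5 kcal/mol. The class is counted over 36 steps: their median correction is -1.9 kcal/mol, and four in five of them fall between -2.9 kcal/mol and -1.0 kcal/mol; the step told here lies over that range. The rule to carry over: electronic barrier less 1.9 kcal/mol gives the barrier in free energy, within 1.0 kcal/mol for at least four in five counted steps. Applied here the rule yields 75.2 kcal/mol, the calculation 76.6 kcal/mol; that leaves 1.4 kcal/mol, which is outside the margin.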